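I start with what is drawn. `[CH2:5]=[N+:4]([O-:6])c1ccccc1` has a phenyl ring on N4, a bare methylene carbon C5 double-bonded to that nitrogen, and O6 singly bonded to the same nitrogen. N4 carries a formal positive charge and O6 a formal negative one. `[CH:3]#[C:1]OC` is a short alkyne. C1 carries the methoxy group. C3 carries one hydrogen. The two ends of the triple bond differ, and C5 and O6 differ too.

That gives me a fork. Two orientations exist, and I name each by where the substituted carbon C1 ends up. On the substituted carbon at carbon path, C5-C1 forms and O6-C3 forms, giving `CO[C:1]1=[CH:3][O:6][N:4](c2ccccc2)[CH2:5]1`. On the substituted carbon at oxygen path, C5-C3 forms and O6-C1 forms, giving `CO[C:1]1=[CH:3][CH2:5][N:4](c2ccccc2)[O:6]1`. Two bonds form on each path. On each path C5-N4 drops to a single bond and C1-C3 drops to a double bond. Each transition state has the reacting atoms in a ring of five atoms.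

Before any number, what would the structures lead one to expect? The forecaster reasoned that the methoxy oxygen would push density onto C3. It reasoned that C3 would be the nucleophilic end of the alkyne and that C1 would be the electron-poor end. The forecaster judged that O6 would be the nucleophilic end of the nitrone. The forecaster thought that the filled orbital of the alkyne would meet the empty orbital of the nitrone, with the largest lobes on C3 and C5. It argued that C5 to C3 would be the strongest contact and that O6 would then bond to C1. The forecaster reasoned that the rival pairing would fight both the orbital coefficients and the charges. The forecaster expected that the substituted carbon at oxygen path would have the lower barrier, and it guessed a size for the gap.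

The level is ωB97M-V/def2-TZVP//B3LYP-D3(BJ)/def2-SVP in the gas phase and the energies are given in electronic energy, unless something else is named; a barrier is counted from the separated molecules. Turning to the two barriers, the blind forecast that the substituted carbon at oxygen path would have the lower barrier holds: the barrier in electronic energy above the separated molecules at ωB97M-V/def2-TZVP//B3LYP-D3(BJ)/def2-SVP in the gas phase on the substituted carbon at oxygen path, 8.0 kcal/mol, is lower than that on the substituted carbon at carbon path, 10.8 kcal/mol. The blind forecast of 4.0 kcal/mol for the gap by which the substituted carbon at oxygen path would lie below the other, both barriers taken in electronic energy above the separated molecules at ωB97M-V/def2-TZVP//B3LYP-D3(BJ)/def2-SVP in the gas phase, came out 1.2 kcal/mol too large, which counts as a hit.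

Now I walk each path to its saddle point, one at a time. The bond orders are of Wiberg's kind, in the IAO basis, at B3LYP-D3(BJ)/def2-SVP. The optimised structure on the path with C1 bonding to C5 has 2.16 Å for C5-C1 and 2.31 Å for O6-C3 at the transition state of the substituted carbon at carbon path. C5-C1 has covered 32% of the way to its product bond order, and O6-C3 has covered 22% of the way to its product bond order.

Now the other path, with C3 bonding to C5. Its optimised structure has 2.21 Å for C5-C3 and 2.31 Å for O6-C1 at the transition state of the substituted carbon at oxygen path. C5-C3 has covered 31% of the way to its product bond order, and O6-C1 has covered 20% of the way to its product bond order.

Where does that place the two saddle points on the way to the rings? The transition state is early in both paths.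

Time to commit on the fork. The substituted carbon at oxygen path is favoured over the substituted carbon at carbon path, of the paths computed. In numbers, the barrier in electronic energy above the separated molecules at ωB97M-V/def2-TZVP//B3LYP-D3(BJ)/def2-SVP in the gas phase of the substituted carbon at oxygen path lies 2.8 kcal/mol below that of the substituted carbon at carbon path.

Then the product side of each path. The reaction energy in electronic energy between the separate, relaxed molecules of the two sides at ωB97M-V/def2-TZVP//B3LYP-D3(BJ)/def2-SVP in the gas phase on the substituted carbon at carbon path, -57.4 kcal/mol, is higher than that on the substituted carbon at oxygen path, -64.5 kcal/mol.

Last, I reread the two barriers with the method that optimised the geometries. The barrier in electronic energy above the separated molecules at B3LYP-D3(BJ)/def2-SVP in the gas phase on the substituted carbon at oxygen path, 2.8 kcal/mol, is lower than that on the substituted carbon at carbon path, 5.7 kcal/mol.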